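Which bonds change between the labelled atoms when the azide on the left of `Fc1cccc(-c2ccc[c:4]([N:2]=[N+:9]=[N-:3])[n:7]2)c1>>Fc1cccc(-c2ccc[c:4]3[n:2][n:9][n:3][n:7]23)c1` closes to the ring on the right, and what barrier does this step have? As drawn, from left to right, this step is an azide-tetrazole ring closure. The bond to be made is N7-N3, and no bond has to be broken. C4-N2 gains double-bond character. The reactant is a pyridine with two substituents, one on each carbon next to the ring nitrogen N7. One of these carbons, C4, bears the azide group through N2. From N2 the chain runs on to N9, which carries the formal positive charge, and ends at N3, which carries the formal negative charge and is bonded to N9 alone. The other carbon next to N7 bears a phenyl ring with one fluorine, meta to the bond that joins the two rings. N7 has two neighbours in the reactant, both of them ring carbons. Counted along the chain, N7, C4, N2, N9 and N3 make five atoms, so joining the two ends closes a five-membered ring. In the product this new ring holds one carbon and four nitrogens and shares the edge between C4 and N7 with the six-membered ring. N7 now bears three ring bonds, N3 has N7 as its second neighbour, and the product is drawn with no formal charges. Barriers from the reactant at its lowest located minimum, in electronic energy, in the gas phase, on geometries optimised at B3LYP-D3(BJ)/def2-SVP. Between M06-2X/def2-TZVP and ωB97M-V/def2-TZVP this step's barrier moves by -3.4 kcal/mol: from 23.4 kcal/mol to 20.0 kcal/mol. In its class 430 steps are computed alike, median move -3.4 kcal/mol; between -3.6 kcal/mol and -2.9 kcal/mol fall eight of ten moves: this step lies inside that span. For a next step of this class computed alike, add the class's median to its barrier at M06-2X/def2-TZVP and allow 0.5 kcal/mol either way for the barrier at ωB97M-V/def2-TZVP: among the steps counted the allowance covered eight of ten or more. With nothing added this step's barriers at M06-2X/def2-TZVP and at ωB97M-V/def2-TZVP lie 3.4 kcal/mol apart; after the median is added the sum, 20.0 kcal/mol, stands 0.0 kcal/mol away, within the allowance. The 430 steps counted include this step.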